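`C[CH:9](O)[CH2:6][NH:4]/[CH:3]=[CH:7]\N`

Five atoms, C9, C6, N4, C3 and C7, make up the ring at the saddle point, and every bond that changes in this step joins two of them: `C[CH:9](O)[CH2:6][NH:4]/[CH:3]=[CH:7]\N>>C[C@H:9](O)[C@H:7](N)/[CH:3]=[NH+:4]\[CH2-:6]`. Read the drawing the way a synthetic chemist reads any scheme, atom by atom. On the left stands an open chain. C9 carries a methyl and a hydroxyl group and is joined to the methylene carbon C6, C6 is joined to the amine nitrogen N4, and N4 is joined to C3, which has a double bond to C7, the carbon with the amino group. On the right, C9 is joined to C7, and the chain ends in N4 with a plus charge next to C6 with a minus charge. C9-C7 forms and C9-C6 breaks. C3-C7 drops to a single bond. N4-C3 rises to a double bond.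

The saddle point and the minima on both sides were optimised at B3LYP-D3(BJ)/def2-SVP in the gas phase, and each other level is a single point on those structures. How high is the saddle point? How far apart do the numbers stand from level to level? And where does the product end of the path lie? Unless something else is named, an energy here is an electronic energy at B3LYP-D3(BJ)/def2-SVP in the gas phase, and a barrier is counted from the minimum at the reactant end of the path.

The optimisation itself gives a barrier of 74.6 kcal/mol in electronic energy above the minimum at the reactant end of the path at B3LYP-D3(BJ)/def2-SVP in the gas phase. One single point brings a barrier of 76.8 kcal/mol in electronic energy above the minimum at the reactant end of the path at B3LYP/def2-SVP//B3LYP-D3(BJ)/def2-SVP in the gas phase. A second one gives a barrier of 83.2 kcal/mol in electronic energy above the minimum at the reactant end of the path at M06-2X/def2-TZVP//B3LYP-D3(BJ)/def2-SVP in the gas phase. The third has a barrier of 84.2 kcal/mol in electronic energy above the minimum at the reactant end of the path at ωB97M-V/def2-TZVP//B3LYP-D3(BJ)/def2-SVP in the gas phase.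

Now the other end of the path, with the levels in the same order. The optimisation itself gives a reaction energy in electronic energy between the minima at the two ends of the path at B3LYP-D3(BJ)/def2-SVP in the gas phase that comes to 27.1 kcal/mol. The first single point brings a reaction energy in electronic energy between the minima at the two ends of the path at B3LYP/def2-SVP//B3LYP-D3(BJ)/def2-SVP in the gas phase that comes to 28.1 kcal/mol. The second gives a reaction energy in electronic energy between the minima at the two ends of the path at M06-2X/def2-TZVP//B3LYP-D3(BJ)/def2-SVP in the gas phase that comes to 30.3 kcal/mol. The third has a reaction energy in electronic energy between the minima at the two ends of the path at ωB97M-V/def2-TZVP//B3LYP-D3(BJ)/def2-SVP in the gas phase that comes to 31.4 kcal/mol.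

How far does each single point stand from the optimisation's own barrier? Taking the levels in the same order, set against B3LYP-D3(BJ)/def2-SVP, B3LYP/def2-SVP//B3LYP-D3(BJ)/def2-SVP raises the barrier, counted from the minimum at the reactant end of the path, by 2.2 kcal/mol, both in electronic energy in the gas phase. Next, set against B3LYP-D3(BJ)/def2-SVP, M06-2X/def2-TZVP//B3LYP-D3(BJ)/def2-SVP raises the barrier, counted from the minimum at the reactant end of the path, by 8.6 kcal/mol, both in electronic energy in the gas phase. Finally, set against B3LYP-D3(BJ)/def2-SVP, ωB97M-V/def2-TZVP//B3LYP-D3(BJ)/def2-SVP raises the barrier, counted from the minimum at the reactant end of the path, by 9.6 kcal/mol, both in electronic energy in the gas phase.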